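`CC(=O)O[C@:7]1(C)[CH2:3][CH:8]=[N:1]1>>CC(=O)O/[C:7](C)=[N:1]/[CH:8]=[CH2:3]`

`C[Si](C)(C)[C@@:7]1(C)[CH2:3][CH:8]=[N:1]1>>C[Si](C)(C)/[C:7](C)=[N:1]/[CH:8]=[CH2:3]`

Taken from left to right as drawn, each of the two reactions is a four-electron ring opening of a 1-azetine.

The single change between the two reactions is the group on C7: an acetoxy group in the acetoxy member, a trimethylsilyl group in the trimethylsilyl member. The left-hand side of each reaction holds a four-membered ring with one nitrogen atom and three carbon atoms. That ring runs from N1 through C8 and C3 to C7 and back to N1, with a double bond between N1 and C8. The right-hand side holds an open chain running from C3 through C8 and N1 to C7. For both members alike, the C3-C7 bond breaks, C3-C8 rises to a double bond, N1-C7 rises to a double bond, and C8-N1 drops to a single bond. The changed group stands directly on C7 on both sides, an atom whose bonds change, bound through oxygen in the acetoxy member and through silicon in the trimethylsilyl member.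

A reaction energy is, for both members, the difference between the reactant and the product, each at its lowest located minimum, left-hand side subtracted from right-hand side; reactants and products keep the structures optimised at B3LYP-D3(BJ)/def2-SVP, at whichever level their energy is computed; what is compared throughout is the electronic reaction energy in the gas phase; lower means more negative or less positive, and a lower member is named only where the two differ by more than 1.0 kcal/mol. The acetoxy member's reaction energy at M06-2X/def2-TZVP amounts to -6.9 kcal/mol, the trimethylsilyl member's to -4.2 kcal/mol, so that the acetoxy member lies 2.7 kcal/mol lower. At ωB97M-V/def2-TZVP the acetoxy member shows a reaction energy of -4.7 kcal/mol, the trimethylsilyl member one of -2.3 kcal/mol; the difference comes to 2.4 kcal/mol, and the lower value belongs to the acetoxy member. Run the trimethylsilyl member's reaction forwards and the acetoxy member's backwards, on paper: the energy of that exchange is the trimethylsilyl member's reaction energy less the acetoxy member's. Putting ωB97M-V/def2-TZVP in place of M06-2X/def2-TZVP shifts the acetoxy member's reaction energy by +2.2 kcal/mol and the trimethylsilyl member's by +1.9 kcal/mol; with its sign, the difference is +2.7 kcal/mol before and +2.4 kcal/mol after the change, 0.3 kcal/mol apart. For this class the count runs over 399 pairs, which draw on 336 reactions: this change of level shifts a reaction energy by 2.1 kcal/mol and the difference within a pair by 0.2 kcal/mol, median sizes; in eight pairs out of ten the difference changes by at most 0.6 kcal/mol; a lower member is named at M06-2X/def2-TZVP in 296 pairs; at ωB97M-V/def2-TZVP that member stays lower in 273, gives way in none, and the call is too close in 23; this pair is one of the pairs counted for the class. If a further pair from the class is to be judged, the difference at M06-2X/def2-TZVP is kept as the estimate at ωB97M-V/def2-TZVP, with 0.6 kcal/mol either way covering eight cases out of ten; of the 296 ranked pairs the ranking survives in 273; a difference changes by 0.2 kcal/mol in the median, a reaction energy on its own shifts by 2.1 kcal/mol: at least twice as much; agreement between the two settings is counted; the accuracy of either level is a separate matter. Carried over unchanged, this pair's difference would be off by 0.3 kcal/mol, within the 0.6 kcal/mol allowed; and the acetoxy member keeps the lower reaction energy from M06-2X/def2-TZVP to ωB97M-V/def2-TZVP.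

How often such an estimate holds was counted on some computed cases of the class; for further cases it may hold less often.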